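`[CH:9]#[N+:6][O-:2].C[C:8]1=[CH:3]C1>>C[C@@:8]12C[C@@H:3]1[O:2][N:6]=[CH:9]2`

`Br[C:9]#[N+:6][O-:2].C[C:8]1=[CH:3]C1>>C[C@:8]12C[C@H:3]1[O:2][N:6]=[C:9]2Br`

Each of the two reactions drawn here, read from left to right, is a 1,3-dipolar cycloaddition of a nitrile oxide to an alkene.

The single change between the two structures is the group on C9: a hydrogen atom in the hydrogen member, a bromine atom in the bromo member. C9 is itself a reacting atom, and the group stands directly on it. In both members the nitrile oxide is the three-atom chain C9, N6, O2, drawn with a carbon-nitrogen triple bond, a positive charge on N6 and a negative charge on O2. Its partner in both is a methylcyclopropene, a three-membered carbon ring whose double bond C8-C3 carries the methyl group on C8. Two bonds form, C9-C8 and O2-C3, and as drawn no bond breaks. C9-N6 drops to a double bond, and C8-C3 drops to a single bond. Each product is bicyclic: a five-membered ring of C8, C9, N6, O2 and C3 is fused at C8-C3 to the three-membered carbon ring, and C9 keeps its hydrogen or bromine atom.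

The level and the medium stay the same throughout: B3LYP-D3(BJ)/def2-SVP, in the gas phase; the zero of both barriers is the separated molecules; a gap is called only where it is larger than 1.0 kcal/mol; no structure is optimised anew for the other kind of energy: geometries and harmonic frequencies are those of B3LYP-D3(BJ)/def2-SVP; to get the zero-point-corrected energy, the harmonic vibrations' zero-point energy is added to the electronic energy.

In electronic energy the calculation gives 9.4 kcal/mol for the hydrogen member and 4.7 kcal/mol for the bromo member: the two lie 4.7 kcal/mol apart, and the bromo member has the lower barrier.

In the zero-point-corrected energy, the hydrogen member has a barrier of 10.7 kcal/mol and the bromo member one of 5.4 kcal/mol; the gap is 5.3 kcal/mol, and the lower barrier is the bromo member's.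

The change from electronic energy to the zero-point-corrected energy moves the hydrogen member's barrier by +1.3 kcal/mol and the bromo member's by +0.7 kcal/mol; taken as the bromo member's barrier less the hydrogen member's, the gap is -4.7 kcal/mol in electronic energy and -5.3 kcal/mol in the zero-point-corrected energy, a move of 0.6 kcal/mol.

With 781 pairs of 884 reactions of this class counted, the sizes of the moves have these medians: 0.8 kcal/mol for a barrier, 0.2 kcal/mol for a gap; for eight of ten gaps the move is 0.4 kcal/mol or less; where the gap is called in electronic energy, in 445 pairs, the order holds in the zero-point-corrected energy in 422, turns in none and is too close to call in 23; this pair is among those counted.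

For a further pair of this class, the gap in the zero-point-corrected energy is estimated as the gap in electronic energy, plus or minus 0.4 kcal/mol in eight cases of ten; the barriers themselves move at least twice as far: 0.8 kcal/mol in the median against 0.2 kcal/mol; these numbers are on the change of the kind of energy alone, not on how true the harmonic treatment is.

This pair's gap moves by 0.6 kcal/mol, beyond the allowance of 0.4 kcal/mol; the bromo member has the lower barrier in electronic energy and in the zero-point-corrected energy alike: the order holds.

How often such an estimate holds was counted on some computed cases of the class; for further cases it may hold less often.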